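Take nothing on trust, and begin at the reactant end of the path, with the two molecules as they are drawn. On the page stand both of them and their product: `CC(=O)/[CH:7]=[N+:5](/C)[CH2-:4].O=[N+]([O-])[CH:6]=[CH2:9]>>CC(=O)[C@H:7]1[N:5](C)[CH2:4][CH2:9][C@@H:6]1[N+](=O)[O-]`. The step drawn here, read from left to right, is a 1,3-dipolar cycloaddition of an azomethine ylide to an alkene.

What does the drawing itself allow? In the ylide, C4 is a methylene carbon with a formal negative charge. It is bonded to N5, which carries a formal positive charge and a methyl group. N5 is double-bonded to C7, and C7 bears a hydrogen and a carbonyl group that ends in a methyl group. In the alkene, C6 bears a hydrogen and the nitro group, and C9 is a methylene end. Two bonds form, C7-C6 and C4-C9, and C6-C9 and N5-C7 each drop to a single bond. The product as drawn holds a five-membered ring. Walk round it: C7, N5, C4, C9, C6, and back to C7. The nitro group stays on C6 and the carbonyl group stays on C7. The drawing says which atoms end up joined. It is silent on when, and at what energy.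

Energies and bond orders need terms of their own. Here, the level is B3LYP-D3(BJ)/def2-SVP in the gas phase, the energies are given in electronic energy and a barrier is counted from the complex of the two partners, unless something else is named. Likewise, bond orders are Wiberg bond orders in the IAO basis and charges are IAO charges.

How far is C7 from C6 here, and C4 from C9? The point at 2% of the stretch of the path in which the bonds change has an electronic energy at B3LYP-D3(BJ)/def2-SVP in the gas phase of 0.7 kcal/mol above the complex of the two partners, with 2.78 Å for C7-C6 (bond order 0.07), 2.57 Å for C4-C9 (0.15).

Where does the transition state lie? The transition state lies at 21% of the stretch of the path in which the bonds change. The optimised structure there is endo, taken on the nitro group, and s-cis at the carbonyl group on C7.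

How high does it stand? The climb comes out as a barrier of 1.8 kcal/mol in electronic energy above the complex of the two partners at B3LYP-D3(BJ)/def2-SVP in the gas phase. Right beside it stands a barrier of 3.9 kcal/mol in electronic energy above the complex of the two partners at ωB97M-V/def2-TZVP//B3LYP-D3(BJ)/def2-SVP in the gas phase.

Which new bond has come further at that point, C7-C6 or C4-C9? At the transition state, C7-C6 is less advanced than C4-C9. Is the transition state early or late, and by what measure? Early or late is judged here by the bond orders: on average the two forming bonds have come 19% of their way at the transition state (early under 40%, late over 60%), which makes it early; the place on the way, in per cent of the stretch, is a second measure.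

Do C7-C6 and C4-C9 change together, or one after the other? Along the path C4-C9 changes before C7-C6. Where exactly does each reach the midpoint of its change? C4-C9 reaches half of its change at 33% of the stretch of the path in which the bonds change, and C7-C6 reaches half of its change at 72% of that stretch. Along the path the bonds change in one stage.

How close has C7 come to C6 by then, and C4 to C9? The point at 74% of the stretch of the path in which the bonds change has an electronic energy at B3LYP-D3(BJ)/def2-SVP in the gas phase of 17.9 kcal/mol below the complex of the two partners, with 2.12 Å for C7-C6 (bond order 0.51), 1.59 Å for C4-C9 (0.93). At 74% of that stretch the path is not yet at its end: the energy there lies 19.4 kcal/mol above the minimum at the product end of the path. The calculation closes with a reaction energy that comes to -37.3 kcal/mol in electronic energy between the minima at the two ends of the path at B3LYP-D3(BJ)/def2-SVP in the gas phase. For steps of this kind the more reliable ωB97M-V/def2-TZVP puts the reaction energy about 9 kcal/mol lower than B3LYP-D3(BJ)/def2-SVP does, which would make it about -46 kcal/mol for this step.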